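Start with the bonds that have to be made and broken, and read them off the labels in `[CH:1]#[N+:3][NH-:5].COC(=O)[CH:9]=[CH2:2]>>COC(=O)[C@@H:9]1[NH:5][N:3]=[CH:1][CH2:2]1`. As drawn, from left to right, this step is a 1,3-dipolar cycloaddition of a nitrile imine to an alkene.

Which bonds are made? Two, C1-C2 and N5-C9, each joining an atom of one molecule to an atom of the other. Which are broken outright? None: every atom keeps the neighbours it starts with, and the remaining changes are changes of bond order. C1-N3, drawn as a triple bond on the left, drops to a double bond, and C2-C9 drops to a single bond. N3-N5 is drawn as a single bond on both sides of the arrow.

What are the two molecules? The left-hand one is a chain of three heavy atoms, C1, N3 and N5, the parent nitrile imine. C1 carries one hydrogen. N5 carries one hydrogen and the formal negative charge, and N3, in the middle, carries the formal positive charge and no hydrogen. Its partner is methyl acrylate. C2 is the bare methylene end of the alkene, with two hydrogens, and C9 carries one hydrogen and the ester group. Of the four atoms that take up new bonds, C9 is the one with a substituent other than hydrogen.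

What is new on the right? A ring of five atoms, made up of C9, N5, N3, C1 and C2, and the formal charges are gone. C1 now bears C2, N5 now bears C9, and C9 is a stereocentre as drawn, holding its hydrogen and the ester group outside the ring.

Both barriers are electronic energies in the gas phase, counted from the complex of the two partners, on geometries from B3LYP-D3(BJ)/def2-SVP. The barriers here count from the complex to which the two molecules first bind: at B3LYP-D3(BJ)/def2-SVP it lies 7.0 kcal/mol below them, and from them the barrier would read -0.3 kcal/mol, a negative number. One caution: in a basis of this size each partner borrows the other's basis functions once the two are close, which lowers the complex and the transition state by a few kcal/mol against the separated molecules (basis-set superposition). This step's barrier reads 6.7 kcal/mol at B3LYP-D3(BJ)/def2-SVP and 6.7 kcal/mol at B3LYP-D3(BJ)/def2-TZVP, a move by 0.0 kcal/mol. In its class, 285 steps computed alike, the same change comes to +0.7 kcal/mol in the median and to between +0.1 kcal/mol and +1.5 kcal/mol in eight of ten: this step lies under the lower end of that span. A next step of this class computed alike: its barrier at B3LYP-D3(BJ)/def2-SVP plus the class's median, give or take 0.8 kcal/mol, is what to expect at B3LYP-D3(BJ)/def2-TZVP: it held in eight of ten or more of these steps. On this step itself 6.7 kcal/mol with the median added gives 7.4 kcal/mol, 0.7 kcal/mol from the 6.7 kcal/mol at B3LYP-D3(BJ)/def2-TZVP: within that allowance; the allowance is the longer of the span's two sides, so a step beyond the span's nearer end can still lie within the allowance; with nothing added the two barriers lie 0.0 kcal/mol apart; this step is one of the 285 steps counted.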